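Bonds to make and break in `COC(=O)OC[C:2]#[CH:9].C[S:3][OH:6]>>COC(=O)OC[C:2](=[CH2:9])[S@@:3](C)=[O:6]`: C9-H6 and C2-S3 form, O6-H6 breaks. The step drawn here, read from left to right, is a syn addition of a sulfenic acid to an alkyne over five centres, giving the vinyl sulfoxide. Partner A is `[CH:9]#[C:2]COC(=O)OC`, which bears C2 and C9, and partner B is `C[S:3][OH:6]`, which bears S3, O6 and H6.

Reading the drawing, for my own benefit. C9 is the terminal alkyne carbon and already carries one hydrogen. C2 is the inner alkyne carbon, and it carries the methylene group that links on through oxygen to the methyl carbonate. On the other molecule, S3 carries a methyl group and O6, and O6 carries H6. In the product C9 has two hydrogens, C2 is bonded to S3, and S3 keeps both its methyl group and O6. H6 travels from oxygen to the terminal carbon, and sulfur lands on the inner carbon, the one bearing the substituent. C9-C2 is drawn triple on the left and double on the right, and S3-O6 single on the left and double on the right.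

Open questions. How stretched are the three bonds at the saddle point? How far has each one come? Does the path stop at an intermediate on the way? Which partner gives electrons to the other? How high is the climb, and where does the step end?

Geometry comes next. The optimised saddle point has lengths of 1.48 Å for C9-H6 and 2.34 Å for C2-S3 and 1.14 Å for O6-H6 at the transition state. The reference points on either side are an O6-H6 distance of 0.98 Å at the reactant end of the path, a C9-H6 distance of 1.10 Å at the product end of the path and a C2-S3 distance of 1.83 Å.

Distances alone give no common scale for three different bonds, and I want one. For this, by bond order is meant the Wiberg bond order in the IAO basis, by charge the IAO charge, at B3LYP-D3(BJ)/def2-SVP. C2-S3 has made 47% of its change in bond order at the transition state. C9-H6 has made 36% of its change in bond order, and O6-H6 has made 33% of its change in bond order. C9-H6 and O6-H6 are about equally far along at the transition state.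

Where does that put the saddle point between the two ends? On average the three forming and breaking bonds stand at 39% of their change in bond order at the transition state, and the transition state is early. The path runs in one stage, with a synchronicity of 0.89 at the transition state.

Now the direction of electron flow, and the frontier orbitals are a place to start. The gap from the HOMO of partner A to the LUMO of partner B at B3LYP-D3(BJ)/def2-SVP, 7.6 eV, is larger than the gap from the HOMO of partner B to the LUMO of partner A at B3LYP-D3(BJ)/def2-SVP, 6.4 eV. Does the charge at the saddle point run the same way? Partner B has given up 0.20 e of charge at the transition state, and partner A has taken up 0.20 e of charge at the transition state. On the sulfur side the path has S3 with a charge of 0.33 e at the reactant end of the path and S3 with a charge of 0.62 e at the transition state. On the alkyne side it has C9 with a charge of -0.19 e at the reactant end of the path and C9 with a charge of -0.34 e at the transition state.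

Last come the energies. Unless the sentence names something else, read every energy as electronic energy at ωB97M-V/def2-TZVP on geometries from B3LYP-D3(BJ)/def2-SVP in the gas phase and every barrier as measured from the complex of the two partners. How high is the barrier? In the calculation, level after level on the same structures (the saddle point and the minima on both sides, from B3LYP-D3(BJ)/def2-SVP), the barrier in electronic energy above the complex of the two partners in the gas phase reads 17.6 kcal/mol at B3LYP-D3(BJ)/def2-SVP, 20.2 kcal/mol at M06-2X/def2-TZVP, 22.4 kcal/mol at ωB97X-D/6-311+G(d,p), 21.1 kcal/mol at ωB97X-D/def2-SVP and 19.8 kcal/mol at ωB97M-V/def2-TZVP. And where does the step end? The two ends of the path are separated by a -24.3 kcal/mol reaction energy at ωB97M-V/def2-TZVP//B3LYP-D3(BJ)/def2-SVP in the gas phase, in electronic energy, between the minima at the two ends of the path.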